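`CC(C)[N+:7](=[CH2:10])[CH-:2]/[C:1](C)=[C:5](/C)[CH3:4]`

Study notes on this step. Start with what sits where in the drawing. N7 carries an isopropyl group and the formal plus charge, and it has two carbon neighbours besides: C10, a methylene carbon joined to it by a double bond, and C2, a carbon with one hydrogen and the formal minus charge. C2 is joined to C1, and C1 bears a methyl group and a double bond to C5. C5 bears a methyl group of its own and also C4, a second methyl carbon, and one of the hydrogens on C4 is named H4. The chain between the two end carbons runs C4, C5, C1, C2, N7, C10.

The step as drawn: `CC(C)[N+:7](=[CH2:10])[CH-:2]/[C:1](C)=[C:5](/C)[CH3:4]>>CC(C)[N:7]([CH3:10])/[CH:2]=[C:1](/C)[C:5](C)=[CH2:4]`.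

The step drawn here, read from left to right, is a [1,6] shift of hydrogen from a methyl group, cis to the dipole on the far carbon of the vinyl group, to the methylene end of a vinyl azomethine ylide, giving an N-methyl-1-aminodiene.

Reading across the arrow, H4-C10 forms and H4-C4 breaks. C4 turns into a methylene carbon, and C4-C5 rises to a double bond. C1-C2 rises to a double bond as well, while C5-C1 drops to a single bond and N7-C10 drops to a single bond. C10 becomes a methyl group on N7, which then holds the isopropyl group, C10 and C2 and has no formal charge. The drawn product shows no formal charge on C2 either. The isopropyl group and the methyl groups on C1 and C5 keep all their bonds.

The drawing gives no energies, so a setting is needed. The setting, unless another is named: electronic energy, B3LYP-D3(BJ)/def2-SVP, the gas phase, with a barrier measured from the minimum at the reactant end of the path. Also, by bond order is meant the Wiberg bond order in the IAO basis.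

Now H4 and its two carbons, C4 and C10. Once 1% of the stretch of the path in which the bonds change lies behind, the electronic energy at B3LYP-D3(BJ)/def2-SVP in the gas phase has come to 1.0 kcal/mol above the minimum at the reactant end of the path; H4-C10 measures 1.98 Å (bond order 0.09), H4-C4 measures 1.13 Å (0.85).

Where does the transition state lie? 45% of the stretch of the path in which the bonds change lies before the transition state.

How high does it stand? The calculation gives a barrier of 3.4 kcal/mol at B3LYP-D3(BJ)/def2-SVP in the gas phase, in electronic energy, above the minimum at the reactant end of the path. Right beside it stands a barrier of 6.8 kcal/mol at ωB97M-V/def2-TZVP//B3LYP-D3(BJ)/def2-SVP in the gas phase, in electronic energy, above the minimum at the reactant end of the path.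

How far have the forming and breaking bonds come at the transition state? At the transition state the two forming and breaking bonds stand, on average, at 34% of their change in bond order; under 40% counts as early and over 60% as late, so it is early; the per cent of the stretch measures something else, the place on the way.

The path has a single stage.

Back to H4-C10 and H4-C4. Once 77% of the stretch of the path in which the bonds change lies behind, the electronic energy at B3LYP-D3(BJ)/def2-SVP in the gas phase has come to 11.0 kcal/mol below the minimum at the reactant end of the path; H4-C10 measures 1.12 Å (bond order 0.83), H4-C4 measures 1.75 Å (0.11).

At 77% of that stretch the path is not yet at its end: the energy there lies 10.6 kcal/mol above the minimum at the product end of the path. The calculation assigns the step a -21.6 kcal/mol reaction energy at B3LYP-D3(BJ)/def2-SVP in the gas phase, in electronic energy, between the minima at the two ends of the path.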